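In `[CH3:8][OH:6].C/[N:1]=[CH:4]/CC1OCCO1>>[CH2:8]=[O:6].C[NH:1][CH2:4]CC1OCCO1`, the bonds to be made are H8-C4 and H6-N1, and the bonds to be broken are H8-C8 and O6-H6.

The step drawn here, read from left to right, is an uncatalysed transfer of two hydrogens from an alcohol to an imine.

Which molecules stand on the left? `[CH3:8][OH:6]` is methanol: C8 carries three hydrogens, H8 among them, and is bonded to O6, which carries H6. `C/[N:1]=[CH:4]/CC1OCCO1` is the imine: N1 carries a methyl group and is double-bonded to C4. C4 carries one hydrogen and a methylene group. That methylene group is attached to a ring of five atoms, three carbons and two oxygens, at the carbon that stands between the two oxygens.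

Which molecules stand on the right? `[CH2:8]=[O:6]` is formaldehyde, made up of C8, O6 and the two hydrogens that remain on C8. `C[NH:1][CH2:4]CC1OCCO1` is the amine: N1 now carries the methyl group, C4 and the former H6, and C4 now carries the former H8 as its second hydrogen.

What changes at the reacting atoms? H8 passes from C8 to C4, and H6 passes from O6 to N1. C8-O6 rises to a double bond, and C4-N1 drops to a single bond. Each of the four molecules is neutral as drawn.

Only the level of the energy changes: the geometries are those of B3LYP-D3(BJ)/def2-SVP; all energies are electronic energies in the gas phase; each reaction energy is taken between the separate, relaxed molecules of the two sides.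

The reaction energy of this step is -1.4 kcal/mol at B3LYP-D3(BJ)/def2-SVP, 1.6 kcal/mol at B3LYP-D3(BJ)/def2-TZVP; that is a shift of +3.0 kcal/mol; so the reaction energy changes sign with the level.

Over 168 counted steps of this class, shifts run from +1.2 kcal/mol to +3.2 kcal/mol in eight cases of ten, with a median of +2.1 kcal/mol; this step, one of those counted, lies inside that span.

For a further step of this class, add 2.1 kcal/mol to the value at B3LYP-D3(BJ)/def2-SVP, and the result estimates its reaction energy at B3LYP-D3(BJ)/def2-TZVP, usually to within 1.1 kcal/mol (how far the span above reaches from its median); that margin is on the change of level alone.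

For this step the rule yields -1.4 kcal/mol plus 2.1 kcal/mol, that is 0.7 kcal/mol; at B3LYP-D3(BJ)/def2-TZVP the calculation gives 1.6 kcal/mol, a gap of 0.9 kcal/mol, inside the margin.

How often such an estimate holds was counted on some computed cases of the class; for further cases it may hold less often.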